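The groups at the reacting atoms can be read straight off the drawing: `C[C:1]#[N+:8][CH2-:6].CC(=O)[C:5](C)=[CH2:9]>>CC(=O)[C@@:5]1(C)[C:1](C)=[N:8][CH2:6][CH2:9]1`. As drawn, from left to right, this step is a 1,3-dipolar cycloaddition of a nitrile ylide to an alkene. In the ylide `[CH2-:6][N+:8]#[C:1]C`, C1 carries a methyl group and is triply bonded to N8, which bears the formal positive charge. N8 is also bonded to C6, a methylene end with the formal negative charge. In the alkene `[CH2:9]=[C:5](C)C(C)=O`, C5 carries a methyl group and an acetyl group and has no hydrogen, while C9 is the methylene end of the double bond C5-C9. The product side holds one molecule, `CC(=O)[C@:5]1(C)[CH2:9][CH2:6][N:8]=[C:1]1C`, with a five-membered ring made up of C5, C1, N8, C6 and C9 and no formal charges. Two bonds are new: C1-C5 forms between the nitrile carbon and the alkene carbon with the two substituents, and C6-C9 forms between the two methylene ends. C5-C9 drops to a single bond, and the carbon-nitrogen triple bond of the ylide is drawn as a carbon-nitrogen double bond in the ring. No bond is drawn as breaking outright. C5 is a stereocentre in the product, bonded to the methyl group, the acetyl group, C1 and C9.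

One set of geometries, optimised at B3LYP-D3(BJ)/def2-SVP, serves both levels; electronic energies in the gas phase are used throughout; each reaction energy is taken between the separate, relaxed molecules of the two sides. The reaction energy of this step is -71.7 kcal/mol at M06-2X/def2-TZVP, -75.5 kcal/mol at ωB97M-V/def2-TZVP, a shift of -3.8 kcal/mol. Within the class, over 262 counted steps, the same change of level shifts the reaction energy by -3.8 kcal/mol in the median, by -4.3 kcal/mol to -3.4 kcal/mol in eight of ten; this step is among those counted and lies inside that span. For a further step of this class, the estimate of the reaction energy at ωB97M-V/def2-TZVP is the value at M06-2X/def2-TZVP less 3.8 kcal/mol, usually to within 0.5 kcal/mol (how far the span above reaches from its median); the margin is on the shift between the two levels alone, not on how accurate either level is. On this step -71.7 kcal/mol less 3.8 kcal/mol gives -75.5 kcal/mol, which is the value computed at ωB97M-V/def2-TZVP to the tenth.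

How often such an estimate holds was counted on some computed cases of the class; for further cases it may hold less often.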